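Structures first, and what sits on the atoms that react: `[CH:8]#[N+:9][S-:7].COC[C:3](c1ncco1)=[O:6]>>COC[C@:3]1(c2ncco2)[S:7][N:9]=[CH:8][O:6]1`.

The step drawn here, read from left to right, is a 1,3-dipolar cycloaddition of a nitrile sulfide to a carbonyl group.

The nitrile sulfide is a chain of three atoms, in the order C8, N9, S7. C8 carries one hydrogen beside its triple bond to N9. N9 is the middle atom, drawn with a formal positive charge. S7 stands at the other end, drawn with a formal negative charge, and bears no further group.

The other molecule is a ketone. Its carbonyl carbon C3 is double-bonded to O6 and carries two groups and no hydrogen. One is a methoxymethyl group, joined through its methylene carbon. The other is an oxazole ring, joined through the ring carbon that lies between the ring nitrogen and the ring oxygen. Neither group has a bond that changes in this step.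

Two bonds form, each joining one end of the chain to one end of the carbonyl group. C8-O6 is a new bond between the hydrogen-bearing carbon and the carbonyl oxygen. S7-C3 is a new bond between the sulfur and the carbonyl carbon. C8-N9 drops to a double bond, and O6-C3 drops to a single bond. No atom leaves, and the formal charges of the chain are gone as drawn.

What is new in the product is a five-membered ring of C3, S7, N9, C8 and O6. C3 now bears both sulfur and oxygen beside its two groups, and it is a stereocentre, drawn as one configuration.

Both barriers count from the separated molecules, at B3LYP-D3(BJ)/def2-SVP in the gas phase, with geometries and harmonic frequencies of that level; in this class two molecules meet at the saddle point.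

Added here is the change in zero-point energy, the energy that a molecule's vibrations keep even at absolute zero.

This reaction's barrier: 2.9 kcal/mol in electronic energy, 4.2 kcal/mol with zero-point energy; the correction is +1.3 kcal/mol.

Over 42 counted reactions of the class: a median of +1.2 kcal/mol, +0.9 kcal/mol to +1.8 kcal/mol for four in five.

Adding 1.2 kcal/mol to the electronic barrier of each of these reactions gave the one with zero-point energy to within 0.6 kcal/mol in at least four cases in five: the margin to keep.

2.9 kcal/mol plus 1.2 kcal/mol makes 4.1 kcal/mol; computed: 4.2 kcal/mol; the gap, 0.1 kcal/mol, lies inside the margin.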